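The reaction as drawn, `C[C@:4]1([N+](=O)[O-])[CH:8]=[CH:9][CH2:3]1>>C/[C:4]([N+](=O)[O-])=[CH:8]\[CH:9]=[CH2:3]`, sets a methyl group and a nitro group on C4, the one ring carbon that bears no hydrogen. As drawn, from left to right, this step is an electrocyclic ring opening of a cyclobutene. The reactant, `C[C@:4]1([N+](=O)[O-])[CH:8]=[CH:9][CH2:3]1`, has a ring of four carbons: C4, C8, C9 and C3. Within the ring, C8 and C9 are joined by the double bond, and each of them carries one hydrogen. C3 is a methylene carbon, bonded to C9 on one side and to C4 on the other. C4 is a quaternary centre: its four substituents, the methyl carbon, the nitrogen of the nitro group, C8 and C3, are all different, and the drawing marks it as a stereocentre. The nitro group has a formal positive charge on nitrogen and a formal negative charge on one oxygen, and its nitrogen is bonded directly to C4. Both substituents therefore stand at one end of the ring bond that breaks, while C3 at the other end carries hydrogens alone. Four bonds change in the step. C4-C3 breaks, which opens the ring. C8-C9 drops to a single bond. C4-C8 rises to a double bond, and C9-C3 rises to a double bond. No pair of atoms that is unbonded in the reactant becomes bonded. The product, `[CH2:3]=[CH:9]/[CH:8]=[C:4](\C)[N+](=O)[O-]`, is an open-chain diene: C4, a stereocentre in the reactant, is now a doubly bonded carbon bearing the methyl and nitro groups, C3 is a terminal methylene, and the drawing puts the methyl group cis to C9 across C4-C8. Barriers from the reactant at its lowest located minimum, in electronic energy, in the gas phase, on geometries optimised at B3LYP-D3(BJ)/def2-SVP. The barrier of this step: 39.2 kcal/mol at M06-2X/def2-TZVP; 39.7 kcal/mol at ωB97M-V/def2-TZVP; the move, +0.5 kcal/mol. That move has a median of +0.3 kcal/mol in its class (208 steps computed alike) and runs from 0.0 kcal/mol to +0.9 kcal/mol in eight of ten: this step lies inside that span. The class's median move, +0.3 kcal/mol, is small: what counts on a next step of this class computed alike is the allowance: the barrier at M06-2X/def2-TZVP with the median added came within 0.6 kcal/mol of the barrier at ωB97M-V/def2-TZVP in eight of ten or more of these steps. Held against this step: the sum, 39.5 kcal/mol, lies 0.2 kcal/mol from the barrier at ωB97M-V/def2-TZVP, 39.7 kcal/mol: inside the allowance.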